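`C[Se@:5](=[O:7])[CH2:1][CH2:6]c1ccco1`

Five atoms, C1, C6, H6, O7 and Se5, make up the ring in which the bonds change at the transition state of the step `C[Se@:5](=[O:7])[CH2:1][CH2:6]c1ccco1>>C[Se:5][OH:7].c1coc([CH:6]=[CH2:1])c1`. As drawn, from left to right, this step is a selenoxide syn elimination. The reactant `C[Se@:5](=[O:7])[CH2:1][CH2:6]c1ccco1` is a single molecule: a selenoxide in which a chain of two carbons, C1 and C6, runs from selenium to a furan ring. The product side holds two molecules. One is `C[Se:5][OH:7]`, a selenenic acid with its methyl group on Se5. The other is `[CH2:1]=[CH:6]c1ccco1`, a furan that carries a vinyl group. H6 leaves C6 and ends on O7: the H6-O7 bond is new on the product side, and the H6-C6 bond is gone. The C1-Se5 bond breaks in the same step, and this cut separates the two product molecules. C6-C1 rises to a double bond, with C1 as the methylene end of the vinyl group. Se5-O7 drops to a single bond. C6 bears the furan ring, attached through the ring carbon next to the ring oxygen. Se5 is drawn as a stereocentre in the reactant, and that stereocentre is gone on the product side. In this class one molecule becomes two; a reaction energy here is the product side's energy less the reactant side's, taken between the separate, relaxed molecules of the two sides; the geometries, the harmonic frequencies and the energies all come from one level, B3LYP-D3(BJ)/def2-SVP in the gas phase. This step's reaction energy: -2.7 kcal/mol in electronic energy, -4.6 kcal/mol with zero-point energy; the correction is -1.9 kcal/mol. Zero-point energy is what vibrations hold even at absolute zero; where one molecule splits, some of its vibrations turn into translation and rotation of the two parts, which takes from the product side's zero-point energy. Over 8,144 computed steps of every class in which one molecule becomes two (up to 24 non-hydrogen atoms), -3.8 kcal/mol is the median correction, and from -5.0 kcal/mol to -2.4 kcal/mol lie four in five; so a step of no known class is estimated by its electronic reaction energy less 3.8 kcal/mol, with 1.4 kcal/mol as the margin. For the 106 steps counted in this class alone the correction has a median of -2.3 kcal/mol and spans -2.7 kcal/mol to -1.9 kcal/mol in four cases of five; this step's own correction lies at the upper end of that range. To estimate the reaction energy with zero-point energy of a further step of this class, take 2.3 kcal/mol off its electronic reaction energy and allow 0.4 kcal/mol (how far that range reaches from its median); both margins are on the correction between the two kinds of energy, neither on the level's own error. On this step the coarser rule gives -6.5 kcal/mol against -4.6 kcal/mol computed: 1.9 kcal/mol apart, outside the coarser rule's margin of 1.4 kcal/mol. The class's rule on this step: -2.7 kcal/mol less 2.3 kcal/mol gives -5.0 kcal/mol, 0.4 kcal/mol from the computed -4.6 kcal/mol, inside the class's margin of 0.4 kcal/mol; here the class's rule comes nearer.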